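What happens when this chain with a fluorine on one end closes up, and how high is the barrier?

Start with the drawing: `C/[CH:2]=[CH:4]/CCC/[CH:8]=[CH:7]/[CH:5]=[CH:6]/F>>C[C@H:2]1[C@@H:4]2CCC[C@@H:8]2[CH:7]=[CH:5][C@@H:6]1F`. A fluorine sits on C6 and a methyl group sits on C2. C6 ends a run of four carbons, C8, C7, C5 and C6, with double bonds at C8-C7 and C5-C6. C2 is double-bonded to C4, and three methylene groups link C4 to C8, so each of these two carbons holds one end of the tether. Two new bonds form, C8-C4 and C6-C2. C8-C7, C5-C6 and C4-C2 each drop to a single bond, and C7-C5 rises to a double bond. The product as drawn holds a five-membered ring fused to a six-membered ring.

The step drawn here, read from left to right, is an intramolecular Diels-Alder reaction.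

From these structures alone, the forecaster reasoned that neither reacting end was strongly activated. It thought the fluorine would do little to lower the barrier, and that the tether would help by holding the two ends near each other. The forecaster expected a barrier typical of an unactivated closure of this kind. The forecaster reasoned that C8-C4 should form ahead of C6-C2, since the short tether would enforce it. C6-C2 would join the carbon bearing fluorine to the carbon bearing methyl, and it should lag on that account. The forecaster assumed that both bonds would form in one continuous motion with no intermediate, so a single stage should result. The transition state was expected to lie roughly midway.

Now to the calculation. The setting, unless another is named: electronic energy, B3LYP-D3(BJ)/def2-SVP, the gas phase, with a barrier measured from the minimum at the reactant end of the path. By bond order is meant the Wiberg bond order in the IAO basis.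

Where does the transition state lie? The transition state comes at 45% of the stretch of the path in which the bonds change. At that point, look at the two forming bonds, C8-C4 and C6-C2. 45% of the way along the stretch of the path in which the bonds change, the electronic energy at B3LYP-D3(BJ)/def2-SVP in the gas phase lies 20.3 kcal/mol above the minimum at the reactant end of the path; C8-C4 measures 2.29 Å (bond order 0.33), C6-C2 measures 2.22 Å (0.36). The blind forecast that the transition state would be central does not hold: early or late is judged here by the bond orders: on average the two forming bonds have come 35% of their way at the transition state (early under 40%, late over 60%), which makes it early; the place on the way, in per cent of the stretch, is a second measure.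

The calculation places the step at a barrier of 25.7 kcal/mol at ωB97M-V/def2-TZVP//B3LYP-D3(BJ)/def2-SVP in the gas phase, in electronic energy, above the minimum at the reactant end of the path. Beside it stands a barrier of 20.3 kcal/mol at B3LYP-D3(BJ)/def2-SVP in the gas phase, in electronic energy, above the minimum at the reactant end of the path. Concerning the height, the blind forecast of 25.0 kcal/mol for the barrier in electronic energy above the minimum at the reactant end of the path at B3LYP-D3(BJ)/def2-SVP in the gas phase came out 4.7 kcal/mol too high.

And do the two bonds change together or one after the other? C6-C2 and C8-C4 are about equally far along at the transition state. C8-C4 is half changed at 55% of the stretch of the path in which the bonds change, and C6-C2 is half changed at 53% of that stretch. The blind forecast that C8-C4 would change before C6-C2 along the path stays open: the calculation does not settle it.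

How many stages does the path have? The forecast that the path would run in one stage holds: the path has a single stage.

Now look once more at C8-C4 and C6-C2. 96% of the way along the stretch of the path in which the bonds change, the electronic energy at B3LYP-D3(BJ)/def2-SVP in the gas phase lies 19.3 kcal/mol below the minimum at the reactant end of the path; C8-C4 measures 1.73 Å (bond order 0.91), C6-C2 measures 1.66 Å (0.92). The point at 96% of that stretch is not the path's end: its energy stands 17.7 kcal/mol above the minimum at the product end of the path. The whole step carries a reaction energy of -37.0 kcal/mol at B3LYP-D3(BJ)/def2-SVP in the gas phase, in electronic energy, between the minima at the two ends of the path.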